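Two bonds have to be made in `[CH:9]#[N+:1][O-:8].FC(F)(F)[C:3](C(F)(F)F)=[O:4]>>FC(F)(F)[C:3]1(C(F)(F)F)[O:8][N:1]=[CH:9][O:4]1`: C9-O4 and O8-C3. None has to break as drawn. What gives way is bond order: C9-N1 drops to a double bond, from the triple bond on the left of the arrow, and O4-C3 drops to a single bond. N1-O8 is drawn as a single bond on both sides of the arrow.

What are the two molecules that meet? The partner `[CH:9]#[N+:1][O-:8]` is a chain of three heavy atoms, C9, N1 and O8. C9 carries one hydrogen atom and is triply bonded to N1. N1 carries a formal positive charge and O8 a formal negative charge. The partner `[O:4]=[C:3](C(F)(F)F)C(F)(F)F` is a ketone with no formal charge: C3 is double-bonded to O4 and single-bonded to two trifluoromethyl groups.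

The step drawn here, read from left to right, is a 1,3-dipolar cycloaddition of a nitrile oxide to a carbonyl group.

Which atom meets which? The carbon end of the three-atom chain, C9, bonds to the carbonyl oxygen O4. The oxygen end of the chain, O8, bonds to the carbonyl carbon C3. N1 gains no new partner and stays between C9 and O8.

What does the product look like? It is `FC(F)(F)[C:3]1(C(F)(F)F)[O:4][CH:9]=[N:1][O:8]1`, with a five-membered ring. Going round that ring, the atoms are C3, O8, N1, C9 and O4, which makes two ring carbons, two ring oxygens and one ring nitrogen. The double bond of the ring is C9-N1. The formal charges of the chain are gone.

What stands at the reacting atoms? C3 bears the two trifluoromethyl groups on both sides of the arrow, so six fluorine atoms sit on the two carbons next to C3. C9 bears its hydrogen atom on both sides, and this is the one hydrogen atom in the whole step. O4 and O8 bear no substituent: in the product each is bonded to C3 and to one further ring atom.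

What do the reacting atoms form at the saddle point? There C9, N1, O8, C3 and O4 form a ring of five atoms.

Counted from the complex of the two partners, the energies are electronic, at B3LYP-D3(BJ)/def2-SVP in the gas phase; how far a bond has come is measured by the share made of its change in Wiberg bond order from end to end of the path. 13.5 kcal/mol is the barrier, -29.9 kcal/mol the reaction energy. The saddle point in numbers: C9-O4 2.00 Å (bond order 0.30) and O8-C3 2.04 Å (bond order 0.33).

At the saddle point the two forming bonds have come 30% of their way on the mean; its class, 50 steps computed alike, has a median of 30%, with eight of ten from 27% to 31%: this step lies at that median. Halved at the median of their reaction energies, -28.4 kcal/mol, these steps show a median of 29% at the saddle points of the more downhill half and of 31% in the other half: in this class the bonds have come less far at the saddle points of the more downhill steps; this step is of the more downhill half. Over 154 classes computed alike the classes' saddle points lie at a median of 26% in the most downhill third of the classes, by their median reaction energies (-108.0 kcal/mol to -35.0 kcal/mol), of 39% in the middle third and of 51% in the third at the uphill end (-10.0 kcal/mol to +38.3 kcal/mol); this step's class, at -28.4 kcal/mol, stands in the middle third; for related steps textbooks know this direction, the more downhill the earlier the saddle point, as the Hammond postulate. On a next step of this step's class allow for 3 points to either side of the class's median: eight of ten or more of its steps lie within that; less far the more downhill that next step is. With the geometries unchanged, a better level, ωB97M-V/def2-TZVP, gives this step a reaction energy of -38.3 kcal/mol. At ωB97M-V/def2-TZVP the median reaction energy for this step's class would be about -38 kcal/mol in place of -28.4 kcal/mol.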